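`C[SiH:4](C)[O:5]/[C:8](C(F)(F)F)=[CH:7]\[C:6](c1ccco1)=[O:3]`

Both reactions move one silicon atom, Si4, which bears two methyl groups and a hydrogen, between the two oxygens at the ends of the chain O5-C8-C7-C6-O3. In the 2-furyl member, `C[SiH:4](C)[O:5]/[C:8](C(F)(F)F)=[CH:7]\[C:6](c1ccco1)=[O:3]>>C[SiH:4](C)[O:3]/[C:6](c1ccco1)=[CH:7]\[C:8](C(F)(F)F)=[O:5]`, C8 carries a trifluoromethyl group and C6 carries the ring. In the difluoromethyl member, `C[SiH:4](C)[O:5]/[C:8](C(F)(F)F)=[CH:7]\[C:6](C(F)F)=[O:3]>>C[SiH:4](C)[O:3]/[C:6](C(F)F)=[CH:7]\[C:8](C(F)(F)F)=[O:5]`, C8 carries the same trifluoromethyl group and C6 carries a difluoromethyl group. In each drawing O3-Si4 forms and O5-Si4 breaks in the same step, while C6-C7 and C8-O5 rise to double bonds and O3-C6 and C7-C8 drop to single bonds. The one change is the group on C6. That atom is bonded to O3, the oxygen that gains the bond to silicon.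

From these structures the forecaster reasoned that the ring on C6 would act as a conjugating, electron-releasing group. It expected the ring to push density into the C6-O3 carbonyl, and it thought this would make O3 a better donor toward silicon. The bridged, partly charged transition state should also gain from conjugation extended over the ring. The forecaster assumed that the ring would pay a small cost in lost conjugation as C6-O3 gave up double-bond character. The difluoromethyl group was expected to pull density away from O3 and to leave that oxygen a weaker nucleophile. The forecaster argued that a nearly thermoneutral shift would partly offset this weakness but would leave the order unchanged. The forecaster concluded that the 2-furyl member would have the lower barrier, and it judged how wide the gap would be.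

Unless something else is named, an energy here is an electronic energy at ωB97M-V/def2-TZVP on geometries from B3LYP-D3(BJ)/def2-SVP in the gas phase, and a barrier is counted from the reactant at its lowest located minimum. The blind forecast that the 2-furyl member would have the lower barrier holds: the barrier in electronic energy above the reactant at its lowest located minimum at ωB97M-V/def2-TZVP//B3LYP-D3(BJ)/def2-SVP in the gas phase for the 2-furyl member, 9.4 kcal/mol, is lower than that for the difluoromethyl member, 11.7 kcal/mol. As for the width of the gap, the blind forecast of 1.5 kcal/mol for the gap by which the 2-furyl member would lie below the other, both barriers taken in electronic energy above the reactant at its lowest located minimum at ωB97M-V/def2-TZVP//B3LYP-D3(BJ)/def2-SVP in the gas phase, came out 0.8 kcal/mol too small, which counts as a hit. Between the two members, the barrier in electronic energy above the reactant at its lowest located minimum at ωB97M-V/def2-TZVP//B3LYP-D3(BJ)/def2-SVP in the gas phase of the 2-furyl member lies 2.3 kcal/mol below that of the difluoromethyl member.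

Now the two transition states. The bond orders are of Wiberg's kind, in the IAO basis and the charges are IAO charges, at B3LYP-D3(BJ)/def2-SVP. The transition state is central in both members. The question goes to O3-Si4, at the oxygen beside C6, and then to O5-Si4 at the other end of the chain. The two members are about the same in the share of its change in bond order that O3-Si4 has made, the share of its change in bond order that O5-Si4 has made, the charge on O5 and the charge on Si4, all at the transition state. What differs sits on O3 itself: the charge on O3 at the transition state of the difluoromethyl member, -0.43 e, is more positive than that at the transition state of the 2-furyl member, -0.46 e.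

The end of the step separates the members too: the reaction energy in electronic energy between the separate, relaxed molecules of the two sides at ωB97M-V/def2-TZVP//B3LYP-D3(BJ)/def2-SVP in the gas phase for the 2-furyl member, 1.3 kcal/mol, is higher than that for the difluoromethyl member, 0.0 kcal/mol. For the energies of the optimisations themselves, the barrier in electronic energy above the reactant at its lowest located minimum at B3LYP-D3(BJ)/def2-SVP in the gas phase for the 2-furyl member, 8.6 kcal/mol, is lower than that for the difluoromethyl member, 11.0 kcal/mol.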